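Question: for the step `N[C:5](O)([CH:6]=O)[C:9](O)=[O:3]>>N/[C:5](O)=[C:9](\O)[O:3][CH:6]=O`, what would one forecast from the structures alone for the barrier and for the transition state, and what does the calculation give?

The forecaster pictured the step as a migration of the formyl group from carbon to oxygen. In the reactant `N[C:5](O)([CH:6]=O)[C:9](=[O:3])O` the formyl carbon C6 is bonded to C5, which also carries an amino group, a hydroxyl group and the carboxylic acid carbon C9. In the product `N/[C:5](O)=[C:9](\O)[O:3][CH:6]=O` C6 is bonded to O3, the former carbonyl oxygen of the acid. As drawn, C5-C6 breaks, C6-O3 forms, C5-C9 rises to a double bond and C9-O3 drops to a single bond. The reacting atoms C5, C9, O3 and C6 form a ring of four atoms at the transition state.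

The forecaster reasoned that a shift through so tight a four-centred arrangement would be intrinsically costly, with poor orbital overlap expected at the migrating carbon. It thought that the amino and hydroxyl groups on C5 would push electron density toward C5 as the carbon-carbon bond loosens, and that this would take something off the cost but should leave the shift expensive. The forecaster therefore expected a high barrier. The migrating carbon was expected to sit roughly midway between its old and its new partner. The breaking bond should then be clearly stretched, and the forming bond should still be longer than in the product, because oxygen was thought to approach from the side a carbon that is still partly bound. The forecaster judged that both bonds would be about equally far along and that the reaction would not release much energy, so that the transition state should be central.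

Now the calculation, geometry to begin with. The optimised reactant has C5-C6 at 1.54 Å at the reactant end of the path. The saddle point, marked by a single imaginary frequency of 570i cm-1, shows C5-C6 at 2.15 Å at the transition state. On this breaking bond, the forecast of 2.05 Å for C5-C6 was 0.10 Å too short, which counts as a hit. The new contact appears as C6-O3 at 1.76 Å, against C6-O3 at 1.33 Å at the product end of the path. The blind forecast of 1.95 Å for C6-O3 at the transition state was 0.19 Å too long.

The next matter is how far the two bonds have come. For what follows, the bond orders are of Wiberg's kind, in the IAO basis and the charges are IAO charges, at B3LYP-D3(BJ)/def2-SVP. In the computed structure C5-C6 stands at 65% of its change in bond order at the transition state, and C6-O3 stands at 41% of its change in bond order. By this measure the two bonds are less equally advanced than the forecaster had guessed, with the breaking bond ahead. Over both, the two forming and breaking bonds have made 53% of their change in bond order on average. Regarding the position of the saddle point, the blind forecast that the transition state would be central holds: the saddle point is central.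

The energies remain. By convention, energies are given in electronic energy at ωB97M-V/def2-TZVP//B3LYP-D3(BJ)/def2-SVP in the gas phase, unless something else is named, and a barrier is counted from the minimum at the reactant end of the path. The two ends of the path are separated by a 14.6 kcal/mol reaction energy in electronic energy between the minima at the two ends of the path at ωB97M-V/def2-TZVP//B3LYP-D3(BJ)/def2-SVP in the gas phase. For the climb to the saddle point the calculation finds a barrier in electronic energy above the minimum at the reactant end of the path at ωB97M-V/def2-TZVP//B3LYP-D3(BJ)/def2-SVP in the gas phase that comes to 59.6 kcal/mol. Set against this value, the blind forecast of 42.0 kcal/mol for the barrier in electronic energy above the minimum at the reactant end of the path at ωB97M-V/def2-TZVP//B3LYP-D3(BJ)/def2-SVP in the gas phase was 17.6 kcal/mol too low.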